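Let us begin with what stands on the board. The azide `C=C[N:7]=[N+:4]=[N-:9]` carries a vinyl group on N7, and the alkyne `[CH:2]#[C:5]c1ccoc1` carries a furyl group on C5 and a hydrogen on C2. We write the whole step out: `C=C[N:7]=[N+:4]=[N-:9].c1cc([C:5]#[CH:2])co1>>C=C[n:7]1[n:4][n:9][cH:2][c:5]1-c1ccoc1`. N7 bonds to C5 and N9 bonds to C2, and the product `C=Cn1nncc1-c1ccoc1` is a triazole.

Now we make our one change. In `[N-:9]=[N+:4]=[N:7]c1c(F)c(F)c(F)c(F)c1F` a pentafluorophenyl group stands on N7 in place of the vinyl group. The change sits directly on an atom that gains a bond, and the alkyne is untouched.

What would we look for, given only these drawings? The forecaster reasoned that the furyl group would make this alkyne a somewhat electron-rich partner. An electron-poor azide should then meet it with a stronger orbital interaction. The forecaster expected the five fluorines to pull on N7 by induction, and it argued that the ortho fluorines would twist the ring away from conjugation with the azide. The forecaster thought the vinyl group would have to give up part of its conjugation as N7 bends toward C5, and it expected no inductive pull from that group. The forecaster concluded that the pentafluorophenyl member would have the lower barrier, and it also put a figure on the gap.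

What follows is electronic energy at ωB97M-V/def2-TZVP on geometries from B3LYP-D3(BJ)/def2-SVP in the gas phase, with each barrier counted from the separated molecules, wherever nothing else is named. The blind forecast that the pentafluorophenyl member would have the lower barrier holds: the barrier in electronic energy above the separated molecules at ωB97M-V/def2-TZVP//B3LYP-D3(BJ)/def2-SVP in the gas phase for the pentafluorophenyl member, 17.0 kcal/mol, is lower than that for the vinyl member, 20.2 kcal/mol. On the size of the gap, the blind forecast of 2.5 kcal/mol for the gap by which the pentafluorophenyl member would lie below the other, both barriers taken in electronic energy above the separated molecules at ωB97M-V/def2-TZVP//B3LYP-D3(BJ)/def2-SVP in the gas phase, came out 0.7 kcal/mol too small, which counts as a hit. With the group on N7 changed, the barrier in electronic energy above the separated molecules at ωB97M-V/def2-TZVP//B3LYP-D3(BJ)/def2-SVP in the gas phase of the pentafluorophenyl member lies 3.2 kcal/mol below that of the vinyl member.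

Let us turn to the two transition states. By bond order is meant the Wiberg bond order in the IAO basis, by charge the IAO charge, at B3LYP-D3(BJ)/def2-SVP. Our questions go to N7 and N9, the atoms that take the new bonds, and to C5 and C2 at their other ends. The two members are about the same in the mean share of their change in bond order that the two forming bonds have made, the charge on N7, the charge on N9, the charge on C5 and the charge on C2, all at the transition state.

How evenly do the two new bonds form in each member? The synchronicity at the transition state of the pentafluorophenyl member, 0.77, is smaller than that at the transition state of the vinyl member, 0.85. Where on the path do the two saddle points stand? The transition state is early in both members.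

And where does the step end? The reaction energy in electronic energy between the separate, relaxed molecules of the two sides at ωB97M-V/def2-TZVP//B3LYP-D3(BJ)/def2-SVP in the gas phase for the vinyl member, -70.7 kcal/mol, and that for the pentafluorophenyl member, -71.1 kcal/mol, are about the same.

One more pair of barriers belongs on the board: the barrier in electronic energy above the separated molecules at B3LYP-D3(BJ)/def2-SVP in the gas phase for the pentafluorophenyl member, 10.6 kcal/mol, is lower than that for the vinyl member, 13.8 kcal/mol.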